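How do the endo path and the exo path of the addition of the diene `C=CC=C` to the amide `[CH2:7]=[CH:9]C(=O)N(C)C` compare at their transition states and in their barriers?

Both paths start from the same two molecules and change the same bonds; they go by different names, endo and exo, and their drawn products are mirror images: `CN(C)C(=O)[C@H]1CC=CCC1` on the endo path and `CN(C)C(=O)[C@@H]1CC=CCC1` on the exo path. The configuration drawn at C9 is arbitrary, as each path gives both enantiomers. The endo path, with labels on the reacting atoms, is `[CH2:1]=[CH:8][CH:5]=[CH2:4].CN(C)C(=O)[CH:9]=[CH2:7]>>CN(C)C(=O)[C@H:9]1[CH2:4][CH:5]=[CH:8][CH2:1][CH2:7]1`. Reading the labels, the diene runs C1, C8, C5, C4, with C1 and C4 as its methylene ends and C8 and C5 as its inner carbons. The amide carries its dimethylamide group, through the carbonyl carbon, on C9, and C7 is its methylene end.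

Two bonds form. C1-C7 joins one end of the diene to the methylene end of the amide, and C4-C9 joins the other end to the carbon that bears the carbonyl group. C1-C8, C5-C4 and C7-C9 each drop to a single bond, and C8-C5 rises to a double bond. The drawn product is a ring of six atoms, with its one ring double bond between C5 and C8 and the dimethylamide carbonyl group on C9.

Three things are open. How far have the two new bonds come at each transition state? How high is each barrier? And in what do the two transition states differ?

In both transition states the amide carbonyl group is s-cis to the reacting C7-C9 double bond, and in each the reacting atoms form a ring of six atoms. The charges are IAO charges and the bond orders are of Wiberg's kind, in the IAO basis, at B3LYP-D3(BJ)/def2-SVP.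

On the endo path, which of the two new bonds, C1-C7 or C4-C9, is the shorter at the transition state? C4-C9 at the endo transition state, 2.45 Å, is longer than C1-C7, 2.10 Å. Does the exo path give the same answer in its own distances? C1-C7 at the exo transition state, 2.09 Å, is shorter than C4-C9, 2.45 Å. As for progress on this path, at the exo transition state, C4-C9 is less advanced than C1-C7. Where on the path do the two saddle points stand? The transition state is early in both paths.

The two paths can now be set on one energy scale. Unless something else is named, an energy here is an electronic energy at ωB97M-V/def2-TZVP on geometries from B3LYP-D3(BJ)/def2-SVP in the gas phase, and a barrier is counted from the separated molecules. Computed side by side, the barrier in electronic energy above the separated molecules at ωB97M-V/def2-TZVP//B3LYP-D3(BJ)/def2-SVP in the gas phase on the endo path, 17.0 kcal/mol, and that on the exo path, 16.4 kcal/mol, are about the same. Expressed as a gap, the barrier in electronic energy above the separated molecules at ωB97M-V/def2-TZVP//B3LYP-D3(BJ)/def2-SVP in the gas phase of the exo path and that of the endo path lie 0.6 kcal/mol apart, which counts as about the same. For the fork itself, the exo path and the endo path lie too close to name a winner.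

What do the two sides of the reaction look like in energy, for each of the two drawn products? The reaction energy in electronic energy between the separate, relaxed molecules of the two sides at ωB97M-V/def2-TZVP//B3LYP-D3(BJ)/def2-SVP in the gas phase on the endo path, -47.3 kcal/mol, and that on the exo path, -47.3 kcal/mol, are about the same.

Next, the transition states atom by atom: do the two new bonds and the four carbons that receive them tell the two paths apart? The two paths are about the same in the C1-C7 distance, the C4-C9 distance, the charge on C1, the charge on C4, the charge on C7 and the charge on C9, all at the transition state.

One last look at the barriers: what do they come to at the level of the geometries themselves? The barrier in electronic energy above the separated molecules at B3LYP-D3(BJ)/def2-SVP in the gas phase on the endo path, 10.3 kcal/mol, and that on the exo path, 9.9 kcal/mol, are about the same.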